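I start at the reactant end of the path. Two molecules face me: the alkyne `C#CC1CC1` and the sulfenic acid `CSO`. With labels, the full step as drawn is `C1CC1[C:8]#[CH:4].C[S:7][OH:2]>>C[S@@:7](/[CH:4]=[CH:8]/C1CC1)=[O:2]`. The step drawn here, read from left to right, is a syn addition of a sulfenic acid to an alkyne over five centres, giving the vinyl sulfoxide.

Now I read the atoms. C4 is the terminal alkyne carbon and keeps its own hydrogen. C8 is the inner alkyne carbon and carries the ring. That ring has three carbons. S7 carries a methyl group and is singly bonded to O2. O2 carries H2. On the right of the arrow, S7 is bonded to C4 and doubly bonded to O2, and the former H2 is bonded to C8.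

So I can list the changes. C8-H2 forms. C4-S7 forms. O2-H2 breaks. C8-C4 is drawn triple on the left and double on the right. Both new bonds end on the alkyne carbons: sulfur goes to the terminal carbon, hydrogen to the inner carbon. H2 has moved from oxygen to carbon. The five named atoms are C4, C8, S7, O2 and H2. The methyl group on S7 and the ring on C8 are bystanders in the drawing, with no bond of theirs on my list.

Now I need energies and bond orders. Unless something else is named, an energy here is an electronic energy at B3LYP-D3(BJ)/def2-SVP in the gas phase and a barrier is counted from the complex of the two partners. Bond orders are Wiberg bond orders in the IAO basis.

The atoms to watch are H2 between O2 and C8, and S7 with C4. At 2% of the stretch of the path in which the bonds change, the electronic energy at B3LYP-D3(BJ)/def2-SVP in the gas phase is 8.5 kcal/mol above the complex of the two partners, with C8-H2 at 1.97 Å (bond order 0.06), C4-S7 at 2.79 Å (0.08), O2-H2 at 0.99 Å (0.80).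

I turn to the height of the climb. How high is the barrier? The calculation gives a barrier of 18.7 kcal/mol above the complex of the two partners, in electronic energy at B3LYP-D3(BJ)/def2-SVP in the gas phase. Beside it I set a barrier of 21.0 kcal/mol above the complex of the two partners, in electronic energy at ωB97M-V/def2-TZVP//B3LYP-D3(BJ)/def2-SVP in the gas phase.

Where does the transition state lie? The transition state comes at 44% of the stretch of the path in which the bonds change. Judged by how far the bond changes have come, the transition state is early.

At that saddle point I go back to H2, C8, C4 and S7. At 44% of the stretch of the path in which the bonds change, the electronic energy at B3LYP-D3(BJ)/def2-SVP in the gas phase is 18.7 kcal/mol above the complex of the two partners, with C8-H2 at 1.47 Å (bond order 0.34), C4-S7 at 2.33 Å (0.42), O2-H2 at 1.15 Å (0.53). The path goes on beyond the point at 44% of that stretch: the energy there is still 35.5 kcal/mol above the minimum at the product end of the path. The step has a reaction energy that comes to -16.8 kcal/mol between the minima at the two ends of the path, in electronic energy at B3LYP-D3(BJ)/def2-SVP in the gas phase.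

Do O2-H2 and C8-H2 change together, or one after the other? Along the path O2-H2 and C8-H2 change together.

And at the transition state, how do O2-H2 and C8-H2 stand? O2-H2 and C8-H2 are about equally far along at the transition state. The def2-SVP basis is too small for the bonds of oxidised sulfur. With the geometries unchanged, a better level, ωB97M-V/def2-TZVP, gives this step a reaction energy of -25.1 kcal/mol.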